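`[H]/N=[C:9](/N[C:6](O)=[O:1])[CH:3]=O`

Two bonds have to be made, C6-C9 and C3-O1, and one has to be given up: C9-C3 breaks. The whole change reads `[H]/N=[C:9](/N[C:6](O)=[O:1])[CH:3]=O>>[H]/N=[C:9]1/N[C:6]1(O)[O:1][CH:3]=O`.

What does that mean for the groups? In the reactant `[H]/N=[C:9](\[CH:3]=O)N[C:6](=[O:1])O` the formyl carbon C3 hangs on the imine carbon C9, and C9 is tied through a nitrogen to the carbamic acid carbon C6, which carries the carbonyl oxygen O1. In the product `[H]/N=[C:9]1/N[C:6]1(O)[O:1][CH:3]=O` the formyl group stands on O1, and C6-O1 drops to a single bond. C9, the nitrogen and C6 are then joined to one another, so a ring of three atoms has closed.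

How do the reacting atoms meet at the saddle point? C9, C3, O1 and C6 form a ring of four atoms there. The saddle point and the minima on both sides of it were optimised at B3LYP-D3(BJ)/def2-SVP; each further level is a single point on those geometries.

How high is the barrier, and how does the figure differ when another level is applied? An energy needs its convention before it is quoted: what follows is electronic energy at B3LYP-D3(BJ)/def2-SVP in the gas phase wherever nothing else is named, with each barrier counted from the minimum at the reactant end of the path.

What does leaving out the dispersion correction do? In the calculation, set against B3LYP-D3(BJ)/def2-SVP, B3LYP/def2-SVP//B3LYP-D3(BJ)/def2-SVP moves the barrier, counted from the minimum at the reactant end of the path, by 0.0 kcal/mol, which counts as about the same, both in electronic energy in the gas phase.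

And the other level on offer? Here, set against B3LYP-D3(BJ)/def2-SVP, M06-2X/def2-TZVP//B3LYP-D3(BJ)/def2-SVP lowers the barrier, counted from the minimum at the reactant end of the path, by 1.9 kcal/mol, both in electronic energy in the gas phase.

Which barriers stand behind these shifts? At the geometry's own level the formyl shift has a 94.6 kcal/mol barrier in electronic energy above the minimum at the reactant end of the path at B3LYP-D3(BJ)/def2-SVP in the gas phase.

The next single point yields a 94.7 kcal/mol barrier in electronic energy above the minimum at the reactant end of the path at B3LYP/def2-SVP//B3LYP-D3(BJ)/def2-SVP in the gas phase.

The remaining single point comes out as a 92.7 kcal/mol barrier in electronic energy above the minimum at the reactant end of the path at M06-2X/def2-TZVP//B3LYP-D3(BJ)/def2-SVP in the gas phase.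

Where does the product minimum lie against the reactant minimum? The optimised structures are separated by a reaction energy of 50.1 kcal/mol in electronic energy between the minima at the two ends of the path at B3LYP-D3(BJ)/def2-SVP in the gas phase.

The computed counterpart is a reaction energy of 49.6 kcal/mol in electronic energy between the minima at the two ends of the path at B3LYP/def2-SVP//B3LYP-D3(BJ)/def2-SVP in the gas phase.

The series closes with a reaction energy of 44.2 kcal/mol in electronic energy between the minima at the two ends of the path at M06-2X/def2-TZVP//B3LYP-D3(BJ)/def2-SVP in the gas phase.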